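How high is the barrier to carrying a naphthalene unit past a doubly substituted pyrrole ester about the single bond that joins them? The case is `c1[cH:3][c:8](-[c:4]2[c:6]([Br:10])c([nH][c:5]2[Br:1])C(=O)OCC)[c:2]2c(ccc[cH:9]2)c1`, and the drawing answers the first part of the matter, which is where the moving atoms lie. The five-membered ring holds one nitrogen, which keeps its hydrogen, and the ring carbon bonded to that nitrogen and to C6 carries an ethyl ester. That ester stands on the far rim of the pyrrole, away from the naphthalene, and the ethyl chain takes no part in what follows.

The neural network potential OrbMol v2 supplied energies and coordinates.

The bond that turns is C4-C8, linking a carbon of the five-membered ring to a carbon of the six-membered pair.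

The step is a rotation about the bond that joins two aromatic rings, through the flat form.

Of the four atoms beside the axis, C6 bears a bromine, C5 bears a bromine, C3 bears a hydrogen and C2 belongs to a fused ring. The hydrogen H9 sits on the carbon bonded to C2 in the second six-membered ring, and its position beside the fusion atom brings it into the story of the passage. The drawing leaves several matters open. Which atoms of one ring meet which atoms of the other? How far from a common plane do the rings stand at each of the three points? Does the bond C4-C8 keep its length, and does the angle at C4 give way? Do the start and the end differ in energy?

In the flat form C5 lines up with C3, and C6 with C2. The angle between the two ring planes moves from about 70° through 12° in the transition state to about 70°. The dihedral angle C5-C4-C8-C2 is 165° at the saddle. The two edges of the passage each set a bromine of the pyrrole against a hydrogen of the naphthalene. On the edge where C5 faces C3, the closest contact at the saddle point is Br1···H3 at 2.41 Å. Where C6 passes C2, Br10···H9 closes to 2.40 Å in the transition state. The framework around the axis answers in two places. C4-C8 is 1.48 Å at the start, 1.50 Å at the saddle point and 1.48 Å at the end. The angle C5-C4-C8 passes from 127° at the start to 122° at the transition state and to 127° at the end. With the shape at the three points in hand, the energies come next.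

Barriers start from the starting minimum, in gas-phase electronic energy, unless said otherwise.

The passage requires a climb of 28.7 kcal/mol in electronic energy to the saddle point and a barrier of 29.8 kcal/mol in free energy at 298 K, low modes after Grimme.

The path was traced from a single starting conformer.

The end minus the start is 0.0 kcal/mol in electronic energy, too little to call one the lower. The free energy of the step at 298 K comes to 0.1 kcal/mol.

The potential was fitted to ωB97M-V with def2-TZVPD.

The drawing offers a second route about C4-C8, in which the naphthalene presents its opposite edge to each flank of the pyrrole.

The passage with C5 facing C2 was not computed.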